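`C[CH:3]=[C:8]=O.C[C:11](N)=[O:2]>>C[C:11]1(N)[O:2][C:8](=O)[CH:3]1C` is the first reaction and `O=[C:1]=[NH:10].C=[C:12]=[N:13][NH2:14]>>[H]/[N:14]=[N:13]/[C:12](=C)[C:1](=O)[NH2:10]` is the second. Each joins two small molecules into one product, and each has at least one partner in which two double bonds meet at a single carbon. I read them as a bench chemist reads a scheme: what goes in, what is made, what is given up.

I take the first reaction whole. One partner is `C[CH:3]=[C:8]=O`, a ketene. C8 is its central carbon, doubly bonded to an oxygen on one side and to C3 on the other, and C3 carries a methyl group and a hydrogen. The other partner is `C[C:11](N)=[O:2]`, acetamide. Its carbonyl carbon C11 carries a methyl group and an amino group, and O2 is its carbonyl oxygen. Two bonds form. C11-C3 forms between the amide carbon and the substituted end of the ketene. O2-C8 forms between the amide oxygen and the central carbon of the ketene. In the same step C3-C8 drops to a single bond, and C11-O2 drops to a single bond. No bond is given up entirely. The oxygen that hangs on C8 is drawn with a double bond on both sides of the arrow. The product `C[C:11]1(N)[O:2][C:8](=O)[CH:3]1C` is a lactone with a ring of four atoms. Going round it one meets C11, O2, C8 and C3. C11 now holds four single bonds: to its methyl group, to its amino group, to O2 and to C3. What is there at the end that was not there at the start is the ring and the ester group in it; what is gone is the amide carbonyl group and the carbon-carbon double bond of the ketene. At the transition state the reacting atoms form a ring of four atoms. How high is the climb to that saddle point, and in which kind of energy is it quoted?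

The level is ωB97M-V/def2-TZVP on geometries from B3LYP-D3(BJ)/def2-SVP in the gas phase throughout; each barrier is counted from the separated molecules. Zero-point and thermal terms come from the frequencies at B3LYP-D3(BJ)/def2-SVP, at 298.15 K. For the first reaction, in kcal/mol: 25.7 in electronic energy, 28.0 with zero-point energy, 26.6 as an enthalpy, 41.9 as a free energy (harmonic, 1 atm), 39.6 as a free energy (low modes after Grimme, 1 M).

Now the second reaction. One partner is `O=[C:1]=[NH:10]`, isocyanic acid. C1 is its central carbon, doubly bonded to an oxygen and to N10, and N10 carries one hydrogen. The other partner is `C=[C:12]=[N:13][NH2:14]`. It has a methylene end doubly bonded to C12, C12 is doubly bonded to N13, and N13 is singly bonded to the amino nitrogen N14. H14 is one of the two hydrogens on N14. Two bonds form and one breaks. C1-C12 forms and ties the two central carbons to each other. N10-H14 forms, and N14-H14 breaks, so the hydrogen changes its nitrogen. Three further bonds change their drawn order. C1-N10 drops to a single bond. C12-N13 drops to a single bond. N13-N14 rises to a double bond. The methylene end and the oxygen on C1 keep their double bonds. The product `[H]/[N:14]=[N:13]/[C:12](=C)[C:1](=O)[NH2:10]` is an open chain. N10 now bears two hydrogens and belongs to a primary amide group, C12 carries that amide group beside its methylene end, and N13 and N14 make up a nitrogen-nitrogen double bond with one hydrogen left on N14. At the transition state the reacting atoms form a ring of six atoms: C1, N10, H14, N14, N13 and C12.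

From electronic energy to free energy, the second reaction's barrier in kcal/mol reads 26.0, 27.9 (zero-point energy added), 26.6 (enthalpy), 39.5 (free energy, harmonic, 1 atm), 37.6 (free energy, low modes after Grimme, 1 M).

Set side by side, one or more of the bonds that form or break in the second reaction end at a hydrogen atom, in the first reaction none does; both start from two molecules and end as one. The drawings show other differences too. The first reaction ends in a ring, and the second ends in a chain. The first reaction makes a carbon-carbon and a carbon-oxygen bond, while the second makes a carbon-carbon bond and hands a hydrogen from nitrogen to nitrogen. Both use the central carbon of a cumulated system as one end of a new bond, and both leave a carbonyl group on that carbon. What does zero-point energy do to each barrier? In the calculation, adding zero-point energy moves the first reaction's barrier by +2.3 kcal/mol and the second's by +1.9 kcal/mol: about the same step in both. Next comes the move to the harmonic free energy, where going from enthalpy to free energy (harmonic, 1 atm) moves the first reaction's barrier by +15.3 kcal/mol and the second reaction's by +12.9 kcal/mol: the first reaction's step is the higher by 2.4 kcal/mol. How do the two zero-point steps sit among other computed reactions of their own kinds? The first reaction's zero-point step, +2.3 kcal/mol, lies above the last tenth of the 328 computed reactions from two molecules with no hydrogen among the atoms whose bonds form or break: median +1.4 kcal/mol, first and last tenth +0.2 kcal/mol and +2.2 kcal/mol. The second reaction's zero-point step, +1.9 kcal/mol, lies above the last tenth of the 974 computed reactions from two molecules with a hydrogen among the atoms whose bonds form or break: median -0.7 kcal/mol, first and last tenth -3.1 kcal/mol and +1.7 kcal/mol. What does the change of standard state do?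

At 298.15 K a move of the standard state from 1 atm to 1 M takes 1.9 kcal/mol (RT ln 24.46) off both free-energy barriers: two molecules become one saddle point in each reaction.

At the end of the ladder, the two barriers, within 1.0 kcal/mol of each other in electronic energy, lie 2.0 kcal/mol apart in free energy (low modes after Grimme, 1 M), the first reaction's the higher. Counted over many computed pairs, in 74 of 100 pairs of this kind the zero-point step is the lower where a hydrogen is among the atoms whose bonds form or break; in this pair the two steps are about the same.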